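`COC[C:7](C(C)C)=[O+:8][BH3-:6]`

Look at the carbon C7 on the board. It carries a methoxymethyl group and an isopropyl group, and its third neighbour is O8, joined to it by a double bond. What sits on O8? A boron, B6, and the drawing gives O8 a formal positive charge and B6 a formal negative one. B6 carries three hydrogens, and one of them is named H6. You are looking at a ketone with a borane bound at its oxygen, all in one species. Here is the step as drawn: `COC[C:7](C(C)C)=[O+:8][BH3-:6]>>COC[C@@H:7](C(C)C)[O:8][BH2:6]`

Now read it forward, atom by atom. Where does H6 go? Compare the two sides of the arrow and you find it on C7. In the reactant, H6 stands three bonds away from C7, along the chain through B6 and O8. No second molecule appears on either side, so the hydrogen travels within the one species. What becomes of C7? It has three neighbours on the left and four on the right, and those four are all different: H6, O8, the methoxymethyl group and the isopropyl group. The product `[BH2:6][O:8][C@@H:7](COC)C(C)C` is drawn with one definite configuration at that carbon. What becomes of O8? It keeps B6 as a neighbour and carries two single bonds on the right. B6 is left with two hydrogens, and the formal charges of the left side are gone from the drawing. How high is the pass that the hydrogen has to cross?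

Each number in a solvent rests on single points at the gas-phase geometries, in electronic energy at B3LYP-D3(BJ)/def2-SVP, and is set against the gas phase; the barrier is counted from the minimum at the reactant end of the path; up to 0.5 kcal/mol counts as about the same. The calculation gives this transfer of H6 from B6 to C7 a barrier of 15.8 kcal/mol in the gas phase. Acetonitrile raises the barrier by 2.7 kcal/mol in the conductor-like model and raises it by 3.4 kcal/mol in SMD. Toluene raises the barrier by 1.5 kcal/mol in the conductor-like model and raises it by 1.6 kcal/mol in SMD. Acetonitrile leaves the barrier 1.2 kcal/mol above where toluene leaves it, both in the conductor-like model. By charge is meant the IAO charge. The named atoms are the carbon C7, the oxygen O8, the boron B6 and the hydrogen H6: H6-C7 forms, B6-H6 breaks and C7-O8 drops to a single bond. The named atoms bear 0.14 e more charge, whatever its sign, at the transition state than at the reactant end of the path. Take 100 steps computed alike whose named atoms bear over 0.10 e more charge, signs aside, at the transition state: acetonitrile in the conductor-like model lowers the barrier in 62 of them, leaves it about the same in 21 and raises it in 17; this step is among the 17 with the higher barrier; in SMD acetonitrile raises this step's barrier.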